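`[H]/N=[CH:6]/[CH:8]=[N:9]/N`

Start with a ring of four atoms, H6, C6, C8 and N9: these are the reacting atoms at the saddle point of this step, and you can find each of them in the reaction as drawn: `[H]/N=[CH:6]/[CH:8]=[N:9]/N>>N=[C:6]=[CH:8][NH:9]N`. A hydrogen-nitrogen bond forms, a carbon-hydrogen bond breaks, a carbon-carbon single bond becomes a double bond and a carbon-nitrogen double bond becomes a single bond: this pattern the step shares with the other members of its class, steps that start from one molecule, all from two public data sets, all recomputed at one level. The class takes in which changing bonds share an atom and leaves out all else in a structure; in size the members go up to 8 non-hydrogen atoms. What do you have on the left? You have a neutral open chain of five non-hydrogen atoms, in the sequence nitrogen, carbon, carbon, nitrogen, nitrogen. C6 is the second atom of that chain: it carries H6, a double bond to the terminal imine nitrogen and a single bond to C8. C8 carries one hydrogen and a double bond to N9, and N9 carries an amino group. Where does H6 end up? The C6-H6 bond breaks, and the N9-H6 bond forms at the nitrogen on the far side of C8. What happens to the two bonds between those atoms? C8-C6 rises to a double bond, and C8-N9 drops to a single bond. What is new in the product? C6 now bears no hydrogen and has two double bonds, one to its nitrogen and one to C8, while N9 now bears the former H6 beside its amino group. One level throughout, B3LYP-D3(BJ)/def2-SVP, gas phase, geometries and harmonic frequencies included; in this class one molecule passes through the saddle point; each barrier is taken from the minimum at the reactant end of the path. Vibrations keep half a quantum each even at absolute zero: the zero-point energy; its change on the way to the saddle point goes into the barrier. A correction of -3.9 kcal/mol leads from this step's barrier of 72.9 kcal/mol in electronic energy to 69.0 kcal/mol with zero-point energy. Over 89 counted steps of the class: a median correction of -4.1 kcal/mol, -4.6 kcal/mol to -3.7 kcal/mol for four in five; this step's correction lies inside that range. To estimate a further step of this class, take 4.1 kcal/mol off its electronic barrier and expect to be within 0.5 kcal/mol, as for at least four in five counted steps. What the median correction gives here, 68.8 kcal/mol, misses the computed 69.0 kcal/mol by 0.2 kcal/mol: inside the margin.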